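`C[Se][C@H]1C[C@H:7]2[C:3](=O)[O:1][C@@H:2]1[CH:9]=[CH:6]2`

Look at two bonds, C7-C3 and C2-O1, in this reaction: `C[Se][C@H]1C[C@H:7]2[C:3](=O)[O:1][C@@H:2]1[CH:9]=[CH:6]2>>O=[C:3]=[O:1].C[Se][C@H]1C[CH:7]=[CH:6][CH:9]=[CH:2]1`. As drawn, from left to right, this step is a retro-Diels-Alder loss of carbon dioxide from the bicyclic adduct of a 2-pyrone and an alkene. Which bonds have to break, and what has to be made? C7-C3 and C2-O1 both break, and no new bond forms between atoms that were apart. What does the reactant look like? It is a bicyclic molecule with C7 and C2 as its bridgeheads, joined by three bridges of two atoms each: C3 and O1, part of a cyclic ester; C6 and C9, joined by a double bond; and a methylene carbon bonded to a carbon that carries the methylselanyl group. What sits at the reacting atoms? C7 carries one hydrogen and the methylene carbon, and C2 carries one hydrogen and the carbon bearing selenium. C3 holds the carbonyl oxygen, and O1-C3 rises to a double bond, giving carbon dioxide. C7-C6 rises to a double bond, C9-C2 rises to a double bond, and C6-C9 drops to a single bond. The other product is a six-membered ring, a conjugated diene, with the methylselanyl group on the carbon bonded to C2. One level serves throughout, B3LYP-D3(BJ)/def2-SVP, and the energies are electronic; the structures are the gas-phase ones throughout, and a solvent model is laid on them in single-point calculations; each barrier stands above the reactant at its lowest located minimum. In the gas phase this step's barrier is 33.2 kcal/mol; in a conductor-like polarizable continuum model of acetonitrile it is 29.8 kcal/mol: a change of -3.4 kcal/mol. Taking the 400 counted steps of the class together, a median shift of -1.8 kcal/mol is found, and a span of -2.4 kcal/mol to -0.8 kcal/mol for eight of ten; this step belongs to those counted and lies below that span. As for a further step of this class, the barrier in the gas phase less 1.8 kcal/mol serves as the estimate of the one in the conductor-like model of acetonitrile; the margin on that is 1.0 kcal/mol, the farthest that the span runs from its median; no error of a continuum model is in that margin, only the spread of the shift; the margin of this class is larger than half of its median shift (1.0 kcal/mol against 1.8 kcal/mol): in eight of ten counted steps the barrier shifts the same way, by -2.4 kcal/mol at one end and -0.8 kcal/mol at the other. Carried out on this step, the rule gives 33.2 kcal/mol less 1.8 kcal/mol, that is 31.4 kcal/mol; the barrier computed in the conductor-like model of acetonitrile is 29.8 kcal/mol, so that 1.6 kcal/mol lies between the two, outside the margin; had nothing been taken off, 3.4 kcal/mol would lie between the two. B3LYP-D3(BJ)/def2-SVP puts this step's gas-phase barrier too low: on the same geometries ωB97M-V/def2-TZVP gives 40.4 kcal/mol.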